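How far along its path does the saddle point of the step `CC(=O)c1ccc(/[CH:1]=[CH:3]\[CH2:8][SiH3:2])cc1>>CC(=O)c1ccc([C@H:1]([CH:3]=[CH2:8])[SiH3:2])cc1` lie, and where does that place the step among the others of its class?

One bond forms, Si2-C1, and one breaks, Si2-C8, while C8-C3 rises to a double bond and C3-C1 drops to a single bond. As drawn, from left to right, this step is a 1,3-silyl shift of an allylsilane.

The reactant is a silane. Its silicon, Si2, carries three hydrogens and is bonded to the methylene carbon C8. C8 is bonded to C3, and C3 is joined by a double bond to C1, with C8 and the aryl ring drawn cis across that double bond. C3 carries one hydrogen. C1 carries one hydrogen and the aryl ring, a benzene ring with an acetyl group para to C1. C8 carries two hydrogens beside its bonds to Si2 and C3. Of the three carbons, then, the one at the far end from silicon bears the aryl ring, and the central one, C3, bears hydrogen alone.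

Reactant and product have the same atoms: one molecule reacts, with no second reagent. The silyl group leaves one end of the three-carbon unit, C8, and arrives at the other end, C1, and C3 stays bonded to both of these carbons. In the product Si2 sits on C1, which holds four different groups: a hydrogen, the silyl group, the aryl ring and a vinyl group made up of C3 and C8. C1 is thus a stereocentre, drawn with one defined configuration, and the reactant has no stereocentre. C8 ends as the terminal methylene carbon of the vinyl group and keeps its two hydrogens. The three hydrogens on silicon stay where they are. The double bond stands directly on the aryl ring in the reactant and one carbon away from it in the product. The product is an allylsilane as well, with its silicon on the carbon that bears the aryl ring. The ring and the acetyl group are drawn the same on both sides.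

How far a bond has come means the share that it has made of its change in Wiberg bond order between the path's two ends; energies are electronic, at B3LYP-D3(BJ)/def2-SVP, in the gas phase, counted from the minimum at the reactant end of the path. 46.3 kcal/mol is the barrier, +4.1 kcal/mol the reaction energy. The saddle point has Si2-C1 at 2.41 Å (bond order 0.21) and Si2-C8 at 2.43 Å (bond order 0.21). There the two forming and breaking bonds have come 49% of their way on the mean; in its class, 45 steps computed alike, the median is 52% and eight of ten lie between 50% and 54%: this step lies at the lower edge of that span, within a point of its end. Halved at the median of their reaction energies, +4.2 kcal/mol, these steps show a median of 51% at the saddle points of the less uphill half and of 53% in the other half: in this class the bonds have come less far at the saddle points of the less uphill steps; this step is of the less uphill half. Its class beside two others computed alike, in the order of their median reaction energies; each gives that median and the median of how far the bonds have come at the saddle points: a 1,3-dipolar cycloaddition of a sulfine (a thiocarbonyl oxide) to an alkene, 449 steps: -32.0 kcal/mol, 37%; a 1,3-dipolar cycloaddition of a nitrone to an alkene, 397 steps: -20.2 kcal/mol, 39%; this step's class, 45 steps: +4.2 kcal/mol, 52%. Of every 100 steps of this step's class 0 have the bond in Si2-C1's place further along at the saddle point, 100 the one in Si2-C8's place, and in 0 the two are level or no call can be made; in this step Si2-C8 is the further along. Eight of ten or more of the steps of this step's class keep within 2 points of its median; allow for as much on a next step of the class; less far the less uphill that next step is. At the more reliable ωB97M-V/def2-TZVP the median reaction energy for the 1,3-dipolar cycloaddition of a sulfine to an alkene would be about -28 kcal/mol in place of -32.0 kcal/mol.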